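In `CC[C:9](=[O:10])[CH:5]=[C:6]=[O:1]` the ethyl group stands on C9, which also bears the ketone oxygen O10. C5 carries one hydrogen and links C9 to the ketene carbon C6, whose oxygen is O1. The partner `[CH:8]#[CH:3]` has one hydrogen on each of C3 and C8. The step as drawn is `CC[C:9](=[O:10])[CH:5]=[C:6]=[O:1].[CH:8]#[CH:3]>>CC[c:9]1[o:10][cH:8][cH:3][c:6](=[O:1])[cH:5]1`.

As drawn, from left to right, this step is a [4+2] cycloaddition of an alpha-oxoketene with an alkyne to a 4H-pyran-4-one. Bonds O10-C8 and C6-C3 form. The product `CCc1cc(=O)cco1` holds a six-membered ring.

From the structures one would expect C6 to be strongly electrophilic because the cumulated carbonyl should pull electron density from it. The forecaster judged that acetylene would be a poor partner with no group to polarize its triple bond. It reasoned that the barrier would have to rest on the intrinsic reactivity of the ketene. The forecaster also reasoned that high-energy pi bonds of the cumulene and the alkyne would be traded for new single bonds. It expected a strongly downhill reaction since the product ring should gain stabilisation and energy-rich acetylene should add to the release.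

Barriers are counted from the separated molecules; unless something else is named they are given in electronic energy, in the gas phase, at ωB97M-V/def2-TZVP//B3LYP-D3(BJ)/def2-SVP. The calculation finds a barrier in electronic energy above the separated molecules at ωB97M-V/def2-TZVP//B3LYP-D3(BJ)/def2-SVP in the gas phase that comes to 23.2 kcal/mol. The blind forecast of 22.0 kcal/mol for the barrier in electronic energy above the separated molecules at ωB97M-V/def2-TZVP//B3LYP-D3(BJ)/def2-SVP in the gas phase came out 1.2 kcal/mol too low, which counts as a hit.

Zero-point energy comes in next and yields a barrier in electronic energy with zero-point energy above the separated molecules at ωB97M-V/def2-TZVP//B3LYP-D3(BJ)/def2-SVP in the gas phase that comes to 24.5 kcal/mol. The enthalpy of activation is the difference in enthalpy between the saddle point and the starting molecules, with zero-point and thermal vibrational terms included. Enthalpy yields a barrier in enthalpy above the separated molecules at ωB97M-V/def2-TZVP//B3LYP-D3(BJ)/def2-SVP in the gas phase that comes to 23.6 kcal/mol. The step to free energy leads to a barrier in free energy (harmonic, 1 atm) above the separated molecules at ωB97M-V/def2-TZVP//B3LYP-D3(BJ)/def2-SVP in the gas phase that comes to 34.2 kcal/mol. The treatment of the low modes then gives a barrier in free energy (low modes after Grimme, 1 atm) above the separated molecules at ωB97M-V/def2-TZVP//B3LYP-D3(BJ)/def2-SVP in the gas phase that comes to 34.6 kcal/mol. The standard state enters next, and the harmonic treatment comes to a barrier in free energy (harmonic, 1 M) above the separated molecules at ωB97M-V/def2-TZVP//B3LYP-D3(BJ)/def2-SVP in the gas phase that comes to 32.3 kcal/mol. With the low modes treated in the same standard state, the result is a barrier in free energy (low modes after Grimme, 1 M) above the separated molecules at ωB97M-V/def2-TZVP//B3LYP-D3(BJ)/def2-SVP in the gas phase that comes to 32.7 kcal/mol.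

The structures can also stay as they are while the method of the energy is exchanged. With the saddle point and the minima on both sides kept as optimised at B3LYP-D3(BJ)/def2-SVP, the barrier in electronic energy above the separated molecules in the gas phase comes to 14.9 kcal/mol at B3LYP-D3(BJ)/def2-SVP, 20.2 kcal/mol at M06-2X/6-31G(d), 24.1 kcal/mol at M06-2X/def2-TZVP, 17.2 kcal/mol at PBE0-D3(BJ)/def2-TZVP and 23.2 kcal/mol at ωB97M-V/def2-TZVP. Each of these can be read against the level of the geometry. Set against B3LYP-D3(BJ)/def2-SVP, M06-2X/6-31G(d)//B3LYP-D3(BJ)/def2-SVP raises the barrier, counted from the separated molecules, by 5.3 kcal/mol, both in electronic energy in the gas phase. In the same comparison, set against B3LYP-D3(BJ)/def2-SVP, M06-2X/def2-TZVP//B3LYP-D3(BJ)/def2-SVP raises the barrier, counted from the separated molecules, by 9.2 kcal/mol, both in electronic energy in the gas phase. Finally, set against B3LYP-D3(BJ)/def2-SVP, PBE0-D3(BJ)/def2-TZVP//B3LYP-D3(BJ)/def2-SVP raises the barrier, counted from the separated molecules, by 2.3 kcal/mol, both in electronic energy in the gas phase.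

The continuum models of the two solvents come last. Going from the gas phase to a conductor-like polarizable continuum model of acetonitrile at B3LYP-D3(BJ)/def2-SVP, in electronic energy, raises the barrier, counted from the separated molecules, by 3.4 kcal/mol, and going from the gas phase to the SMD (solvation model based on density) continuum model of acetonitrile at B3LYP-D3(BJ)/def2-SVP, in electronic energy, raises the barrier, counted from the separated molecules, by 2.7 kcal/mol. Going from the gas phase to a conductor-like polarizable continuum model of toluene at B3LYP-D3(BJ)/def2-SVP, in electronic energy, raises the barrier, counted from the separated molecules, by 1.8 kcal/mol, and going from the gas phase to the SMD (solvation model based on density) continuum model of toluene at B3LYP-D3(BJ)/def2-SVP, in electronic energy, raises the barrier, counted from the separated molecules, by 1.2 kcal/mol.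

The step leads to a -54.0 kcal/mol reaction energy in electronic energy between the minima at the two ends of the path at ωB97M-V/def2-TZVP//B3LYP-D3(BJ)/def2-SVP in the gas phase. The path also carries a -58.6 kcal/mol reaction energy in electronic energy between the minima at the two ends of the path at B3LYP-D3(BJ)/def2-SVP in the gas phase. The two sides also yield a -57.5 kcal/mol reaction energy in electronic energy between the separate, relaxed molecules of the two sides at ωB97M-V/def2-TZVP//B3LYP-D3(BJ)/def2-SVP in the gas phase. The blind forecast of -65.0 kcal/mol for the reaction energy in electronic energy between the separate, relaxed molecules of the two sides at ωB97M-V/def2-TZVP//B3LYP-D3(BJ)/def2-SVP in the gas phase came out 7.5 kcal/mol too low.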